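What can be trusted before any energy is named? Only the drawing. In `CC(C)(OC(F)(F)F)[C:3]#[CH:4]` the alkyne carbon C3 carries a carbon with two methyl groups and a trifluoromethoxy group, and the terminal carbon C4 carries a hydrogen. In `Cl[B:6](Cl)[Cl:5]` the boron B6 holds three chlorine atoms, and Cl5 is one of them. The step as drawn is `CC(C)(OC(F)(F)F)[C:3]#[CH:4].Cl[B:6](Cl)[Cl:5]>>CC(C)(OC(F)(F)F)/[C:3](=[CH:4]/[Cl:5])[B:6](Cl)Cl`.

As drawn, from left to right, this step is a haloboration of an alkyne, boron and the halogen adding to one side over four centres.

What has to change in the bonds? The product settles that much: C3-B6 forms, C4-Cl5 forms, B6-Cl5 breaks, and C3-C4 drops to a double bond. Two bonds form and one breaks. The drawing stops there, and the open questions are all about numbers. How high is the saddle point on the way to this product? How much does that number depend on the level that is named beside it? And what happens to the reaction energy when the level is changed?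

The saddle point and the minima on both sides were optimised at B3LYP-D3(BJ)/def2-SVP. The other levels in this account are single points on those same structures. For what comes next, the level is B3LYP-D3(BJ)/def2-SVP in the gas phase and the energies are given in electronic energy, unless something else is named; a barrier is counted from the separated molecules.

Start with the level of the geometry itself. The climb from the two molecules comes to a barrier of 12.6 kcal/mol in electronic energy above the separated molecules at B3LYP-D3(BJ)/def2-SVP in the gas phase. A sceptic now asks what that figure is worth under another name. The first single point brings a barrier of 12.5 kcal/mol in electronic energy above the separated molecules at B3LYP-D3(BJ)/6-31G(d)//B3LYP-D3(BJ)/def2-SVP in the gas phase. Next stands a barrier of 17.3 kcal/mol in electronic energy above the separated molecules at M06-2X/6-311+G(d,p)//B3LYP-D3(BJ)/def2-SVP in the gas phase. The remaining single point brings a barrier of 19.6 kcal/mol in electronic energy above the separated molecules at M06-2X/def2-TZVP//B3LYP-D3(BJ)/def2-SVP in the gas phase.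

The other end of the step needs the same check. Product against reactants, the level of the geometry gives a -21.6 kcal/mol reaction energy in electronic energy between the separate, relaxed molecules of the two sides at B3LYP-D3(BJ)/def2-SVP in the gas phase. The first single point brings a -22.7 kcal/mol reaction energy in electronic energy between the separate, relaxed molecules of the two sides at B3LYP-D3(BJ)/6-31G(d)//B3LYP-D3(BJ)/def2-SVP in the gas phase. Then comes a -17.1 kcal/mol reaction energy in electronic energy between the separate, relaxed molecules of the two sides at M06-2X/6-311+G(d,p)//B3LYP-D3(BJ)/def2-SVP in the gas phase. The remaining entry is a -16.3 kcal/mol reaction energy in electronic energy between the separate, relaxed molecules of the two sides at M06-2X/def2-TZVP//B3LYP-D3(BJ)/def2-SVP in the gas phase.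

How big, then, is each shift in the barrier, level by level, in the same order? Set against B3LYP-D3(BJ)/def2-SVP, B3LYP-D3(BJ)/6-31G(d)//B3LYP-D3(BJ)/def2-SVP moves the barrier, counted from the separated molecules, by 0.1 kcal/mol, which counts as about the same, both in electronic energy in the gas phase. For the next level, set against B3LYP-D3(BJ)/def2-SVP, M06-2X/6-311+G(d,p)//B3LYP-D3(BJ)/def2-SVP raises the barrier, counted from the separated molecules, by 4.7 kcal/mol, both in electronic energy in the gas phase. For the remaining one, set against B3LYP-D3(BJ)/def2-SVP, M06-2X/def2-TZVP//B3LYP-D3(BJ)/def2-SVP raises the barrier, counted from the separated molecules, by 7.0 kcal/mol, both in electronic energy in the gas phase.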